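Question: for the addition of the carbene `[F:4][C:8][F:9]` to the alkyne `CC[C:3]#[C:1]C(=O)OC`, how high is the barrier, and what does each level of theory applied to the same stationary points give for it?

Answer. Start with the structures as drawn. The carbene carbon C8 carries the two fluorine atoms F4 and F9 and nothing else. In the alkyne, C3 and C1 are joined by a triple bond; C3 bears an ethyl group, and C1 bears the methyl ester group through its carbonyl carbon. The two ends of the triple bond are therefore differently substituted. The labelled equation is `[F:4][C:8][F:9].CC[C:3]#[C:1]C(=O)OC>>CC[C:3]1=[C:1](C(=O)OC)[C@:8]1([F:4])[F:9]`.

In the product `CC[C:3]1=[C:1](C(=O)OC)[C:8]1([F:4])[F:9]` the carbon C8 is bonded to both alkyne carbons, so a three-membered carbon ring has closed. Two bonds form: C8-C3 forms and C8-C1 forms. The bond C3-C1 drops to a double bond, which now lies inside the ring. The fluorine atoms stay on C8, and the ethyl and ester groups stay where they were.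

The saddle point and the minima on both sides were optimised at B3LYP-D3(BJ)/def2-SVP in the gas phase. Every other level enters as a single point on those structures. What is open, then? How high is the barrier at the level of the optimisation? What do the other three levels give for it? What is the reaction energy at each? By how much does each of the other levels shift the barrier?

A convention comes before any energy: barriers are counted from the separated molecules; unless something else is named they are given in electronic energy, in the gas phase, at B3LYP-D3(BJ)/def2-SVP.

For the barrier itself, with the saddle point and the minima on both sides kept as optimised at B3LYP-D3(BJ)/def2-SVP, the barrier in electronic energy above the separated molecules in the gas phase comes to 3.0 kcal/mol at B3LYP-D3(BJ)/def2-SVP, 3.6 kcal/mol at PBE0-D3(BJ)/def2-TZVP, 8.3 kcal/mol at ωB97X-D/6-311+G(d,p) and 7.5 kcal/mol at ωB97X-D/def2-SVP.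

Now the reaction energies, in the same order of levels. At the level of the optimisation the ring closure has a reaction energy of -57.2 kcal/mol in electronic energy between the separate, relaxed molecules of the two sides at B3LYP-D3(BJ)/def2-SVP in the gas phase. The next single point yields a reaction energy of -60.2 kcal/mol in electronic energy between the separate, relaxed molecules of the two sides at PBE0-D3(BJ)/def2-TZVP//B3LYP-D3(BJ)/def2-SVP in the gas phase. Then comes a reaction energy of -55.2 kcal/mol in electronic energy between the separate, relaxed molecules of the two sides at ωB97X-D/6-311+G(d,p)//B3LYP-D3(BJ)/def2-SVP in the gas phase. The remaining level returns a reaction energy of -60.4 kcal/mol in electronic energy between the separate, relaxed molecules of the two sides at ωB97X-D/def2-SVP//B3LYP-D3(BJ)/def2-SVP in the gas phase.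

Finally the shifts of the barrier against the level of the optimisation. Going from B3LYP-D3(BJ)/def2-SVP to PBE0-D3(BJ)/def2-TZVP//B3LYP-D3(BJ)/def2-SVP, in electronic energy in the gas phase, moves the barrier, counted from the separated molecules, by 0.6 kcal/mol, which counts as about the same. Going from B3LYP-D3(BJ)/def2-SVP to ωB97X-D/6-311+G(d,p)//B3LYP-D3(BJ)/def2-SVP, in electronic energy in the gas phase, raises the barrier, counted from the separated molecules, by 5.3 kcal/mol. Going from B3LYP-D3(BJ)/def2-SVP to ωB97X-D/def2-SVP//B3LYP-D3(BJ)/def2-SVP, in electronic energy in the gas phase, raises the barrier, counted from the separated molecules, by 4.5 kcal/mol.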